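`CC(C)/[N:9]=[C:5](\C)[CH:3]=[C:7](C)[CH3:4]`

A: N9 carries an isopropyl group and C5 a methyl group. C3, between C5 and C7, bears one hydrogen, and C7 carries two methyl groups, one of them C4. Drawn with labels, the step runs `CC(C)/[N:9]=[C:5](\C)[CH:3]=[C:7](C)[CH3:4]>>CC(C)[NH:9]/[C:5](C)=[CH:3]\[C:7](C)=[CH2:4]`.

B: What kind of step is that?

A: As drawn, from left to right, this step is a [1,5] sigmatropic shift of hydrogen from a methyl group, cis to the imine carbon and facing the lone pair of nitrogen, to the nitrogen of a 1-azadiene, giving a dienamine.

B: Which bonds change?

A: H4-N9 forms and H4-C4 breaks. C5-N9 drops to a single bond and C3-C5 rises to a double bond. C7-C3 drops to a single bond and C4-C7 rises to a double bond.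

B: What should the climb cost, going by the structures alone?

A: The forecaster reasoned that the forming H4-N9 bond would be strong and polar, and that this would lower the cost against an all-carbon shift. It expected the isopropyl group on N9 to swing into the plane for the incoming hydrogen, at some cost to the barrier.

B: And which side should lie lower?

A: The forecaster argued that the imine form should beat the enamine form on its bonds. It thought the conjugation of the dienamine would compensate only in part. It expected the loss of the trisubstituted internal alkene to a terminal methylene to cost a little more, and it concluded that the step would end uphill.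

B: Now the calculation.

A: For all that comes, the level is ωB97M-V/def2-TZVP//B3LYP-D3(BJ)/def2-SVP in the gas phase, the energies are given in electronic energy and a barrier is counted from the reactant at its lowest located minimum, unless something else is named. The saddle point stands at a 27.6 kcal/mol barrier in electronic energy above the reactant at its lowest located minimum at ωB97M-V/def2-TZVP//B3LYP-D3(BJ)/def2-SVP in the gas phase. The blind forecast of 33.0 kcal/mol for the barrier in electronic energy above the reactant at its lowest located minimum at ωB97M-V/def2-TZVP//B3LYP-D3(BJ)/def2-SVP in the gas phase was 5.4 kcal/mol too high.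

B: Starting from that bare electronic figure, what comes with the vibrations?

A: With zero-point energy the step has a 24.9 kcal/mol barrier in electronic energy with zero-point energy above the reactant at its lowest located minimum at ωB97M-V/def2-TZVP//B3LYP-D3(BJ)/def2-SVP in the gas phase. Next comes a 24.3 kcal/mol barrier in enthalpy above the reactant at its lowest located minimum at ωB97M-V/def2-TZVP//B3LYP-D3(BJ)/def2-SVP in the gas phase.

B: And free energy?

A: The harmonic treatment arrives at a 26.4 kcal/mol barrier in free energy (harmonic, 1 atm) above the reactant at its lowest located minimum at ωB97M-V/def2-TZVP//B3LYP-D3(BJ)/def2-SVP in the gas phase. The other standard state shows a 26.4 kcal/mol barrier in free energy (harmonic, 1 M) above the reactant at its lowest located minimum at ωB97M-V/def2-TZVP//B3LYP-D3(BJ)/def2-SVP in the gas phase.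

B: What about the soft modes?

A: The treatment of low modes after Grimme places each vibration's entropy between that of a harmonic oscillator and that of a free rotor, and the softer the vibration, the closer to the rotor; zero-point energy and enthalpy stay harmonic. It leads to a 25.7 kcal/mol barrier in free energy (low modes after Grimme, 1 atm) above the reactant at its lowest located minimum at ωB97M-V/def2-TZVP//B3LYP-D3(BJ)/def2-SVP in the gas phase. Its other standard state shows a 25.7 kcal/mol barrier in free energy (low modes after Grimme, 1 M) above the reactant at its lowest located minimum at ωB97M-V/def2-TZVP//B3LYP-D3(BJ)/def2-SVP in the gas phase.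

B: Same geometries, other levels?

A: On the geometries optimised at B3LYP-D3(BJ)/def2-SVP, the saddle point's and those of the minima on both sides, the barrier in electronic energy above the reactant at its lowest located minimum in the gas phase comes to 23.7 kcal/mol at B3LYP-D3(BJ)/def2-SVP, 28.2 kcal/mol at B3LYP/6-31G(d), 27.5 kcal/mol at B3LYP-D3(BJ)/6-31G(d), 26.5 kcal/mol at ωB97X-D/6-311+G(d,p) and 27.6 kcal/mol at ωB97M-V/def2-TZVP.

B: Set against the level of the geometries?

A: First, with B3LYP-D3(BJ)/def2-SVP as the reference, B3LYP/6-31G(d)//B3LYP-D3(BJ)/def2-SVP gives a barrier, counted from the reactant at its lowest located minimum, that is 4.5 kcal/mol higher, in electronic energy in the gas phase. Then, with B3LYP-D3(BJ)/def2-SVP as the reference, B3LYP-D3(BJ)/6-31G(d)//B3LYP-D3(BJ)/def2-SVP gives a barrier, counted from the reactant at its lowest located minimum, that is 3.8 kcal/mol higher, in electronic energy in the gas phase. Last, with B3LYP-D3(BJ)/def2-SVP as the reference, ωB97X-D/6-311+G(d,p)//B3LYP-D3(BJ)/def2-SVP gives a barrier, counted from the reactant at its lowest located minimum, that is 2.8 kcal/mol higher, in electronic energy in the gas phase.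

B: Where does the step lead?

A: The step has a reaction energy of 1.7 kcal/mol in electronic energy between the minima at the two ends of the path at ωB97M-V/def2-TZVP//B3LYP-D3(BJ)/def2-SVP in the gas phase. It also has a reaction energy of 1.7 kcal/mol in electronic energy between the reactant and the product, each at its lowest located minimum at ωB97M-V/def2-TZVP//B3LYP-D3(BJ)/def2-SVP in the gas phase. The calculation adds a reaction energy of 1.2 kcal/mol in electronic energy between the minima at the two ends of the path at B3LYP-D3(BJ)/def2-SVP in the gas phase. The blind forecast of 6.0 kcal/mol for the reaction energy in electronic energy between the reactant and the product, each at its lowest located minimum at ωB97M-V/def2-TZVP//B3LYP-D3(BJ)/def2-SVP in the gas phase was 4.3 kcal/mol too high.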